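What can be read off the drawing before any number is asked for? The reactant `[CH:1]#[C:7][CH:9]1[N:4]=[CH:5]1` is a three-membered ring of C9, N4 and C5, with a double bond drawn between N4 and C5. C9 carries an ethynyl group, made of C7 and the terminal carbon C1, which bears a hydrogen. The product `[CH:1]1=[C:7]=[CH:9][N:4]=[CH:5]1` is a five-membered ring holding all five of these atoms. To get from one to the other, C5-C1 forms and C5-C9 breaks. On the drawing C9-C7 rises to a double bond, and C7-C1 drops to a double bond, so C1, C7 and C9 end as a run of two cumulated double bonds inside the new ring. The whole step is `[CH:1]#[C:7][CH:9]1[N:4]=[CH:5]1>>[CH:1]1=[C:7]=[CH:9][N:4]=[CH:5]1`.

What would one expect from this alone? The forecaster reasoned that the small ring makes C5-C9 cheap to stretch. It reasoned that C1 starts out remote from C5, so C5-C9 should lengthen while C5-C1 trails. The forecaster pictured an open stretch on the way to closure, and it expected two stages under one barrier. The forecaster judged reactant and product to be about equally burdened, so the transition state should sit in the middle of the path. The forecaster thought that ring openings of this sort would need heating, and it guessed the barrier on that ground.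

A sceptic needs conventions before any figure. For what follows, energies are given in electronic energy at B3LYP-D3(BJ)/def2-SVP in the gas phase, unless something else is named, and a barrier is counted from the minimum at the reactant end of the path. As for the measure of bonding, the bond orders are of Wiberg's kind, in the IAO basis.

Where do C5 and its two partners stand on the climb? In the calculation, at 24% of the stretch of the path in which the bonds change the electronic energy at B3LYP-D3(BJ)/def2-SVP in the gas phase is 78.9 kcal/mol above the minimum at the reactant end of the path, with C5-C1 at 1.95 Å (bond order 0.32), C5-C9 at 1.49 Å (0.77). Where along this stretch does the summit come? According to the computed path, the transition state lies at 33% of the stretch of the path in which the bonds change. On that position, the blind forecast that the transition state would be central does not hold: judged by how far the bond changes have come, the transition state is early.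

How high is the summit? The computed path has an 84.4 kcal/mol barrier in electronic energy above the minimum at the reactant end of the path at B3LYP-D3(BJ)/def2-SVP in the gas phase. A single-point energy on the same geometry yields an 81.3 kcal/mol barrier in electronic energy above the minimum at the reactant end of the path at ωB97M-V/def2-TZVP//B3LYP-D3(BJ)/def2-SVP in the gas phase. The blind forecast of 32.0 kcal/mol for the barrier in electronic energy above the minimum at the reactant end of the path at B3LYP-D3(BJ)/def2-SVP in the gas phase came out 52.4 kcal/mol too low.

Which of the two bonds at C5 moves when? The path offers a midpoint for each. For the new bond, C5-C1 reaches half of its change at 39% of the stretch of the path in which the bonds change. For the old one, C5-C9 reaches half of its change at 52% of that stretch. Regarding the sequence, the blind forecast that C5-C9 would change before C5-C1 along the path has the numbers leaning against it: they put C5-C1 ahead, though not by enough on every measure for a firm call. And the number of stages? The forecast that the path would run in two stages does not hold: along the path the bonds change in one stage.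

What is left to look at is the product end, where the five-membered ring is closed and C5 has left C9. There, at 99% of the stretch of the path in which the bonds change the electronic energy at B3LYP-D3(BJ)/def2-SVP in the gas phase is 31.8 kcal/mol above the minimum at the reactant end of the path, with C5-C1 at 1.42 Å (bond order 1.22), C5-C9 at 1.96 Å (0.08). At this level, that point near the product lies further above the reactant than the forecaster's guess of about equal burdens would suggest.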